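`CC(=O)[CH:9]=[N+:1]=[N-:2].C1COC([C:8]#[N:6])O1>>CC(=O)[C@H:9]1[N:1]=[N:2][N:6]=[C:8]1C1OCCO1`

`CC(=O)[CH:9]=[N+:1]=[N-:2].c1coc([C:8]#[N:6])n1>>CC(=O)[C@@H:9]1[N:1]=[N:2][N:6]=[C:8]1c1ncco1`

Each of the two reactions drawn here, read from left to right, is a 1,3-dipolar cycloaddition of a diazo compound to a cyano group.

The single change between the two structures is the group on C8, the carbon of the cyano group, which takes up a new bond in the reaction. In the 1,3-dioxolan-2-yl member this group is a saturated five-membered ring of three carbon and two oxygen atoms, joined to C8 through the ring carbon that stands between the two oxygen atoms and carries a hydrogen. In the oxazol-2-yl member it is an unsaturated five-membered ring with one oxygen and one nitrogen atom, joined to C8 through the ring carbon between these two heteroatoms. The other partner is the same in both reactions: a diazo ketone, in which C9 bears one hydrogen and an acetyl group and is bonded to the chain N1-N2, with the positive formal charge on N1 and the negative one on N2. Two bonds form, C9-C8 and N2-N6, and no bond breaks. C9-N1 drops to a single bond, and C8-N6, triple in the cyano group, drops to a double bond. Each product is a five-membered ring of C9, N1, N2, N6 and C8, with the acetyl group on C9 and the varied group on C8.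

No structure is optimised anew for the other kind of energy: geometries and harmonic frequencies are those of B3LYP-D3(BJ)/def2-SVP; the level and the medium stay the same throughout: B3LYP-D3(BJ)/def2-SVP, in the gas phase; which barrier is the lower is said only for gaps over 1.0 kcal/mol; the two barriers have the same kind of zero: the separated molecules; the free energies are for 298.15 K, each molecule taken as an ideal gas at 1 atm; the free energy, unlike the electronic energy, counts that two separate molecules give up free motion to reach one saddle point.

In electronic energy one finds a barrier of 16.5 kcal/mol for the 1,3-dioxolan-2-yl member and of 17.6 kcal/mol for the oxazol-2-yl member; between the two lies a gap of 1.1 kcal/mol, the 1,3-dioxolan-2-yl member being the lower.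

The 1,3-dioxolan-2-yl member's barrier stands at 30.6 kcal/mol and the oxazol-2-yl member's at 31.3 kcal/mol in free energy: 0.7 kcal/mol apart, and so too close to call.

Between electronic energy and free energy the two barriers move by +14.1 kcal/mol (the 1,3-dioxolan-2-yl member) and +13.7 kcal/mol (the oxazol-2-yl member): the gap (the oxazol-2-yl member's barrier less the 1,3-dioxolan-2-yl member's) goes from +1.1 kcal/mol to +0.7 kcal/mol and so moves by 0.4 kcal/mol.

With 32 pairs of 31 reactions of this class counted, barriers move by 13.7 kcal/mol in the median, gaps by 0.7 kcal/mol, each taken without its sign; in eight of ten pairs the gap moves by 1.2 kcal/mol at most; counted over the 23 pairs whose gap is called in electronic energy: the same order in free energy in 17, the other order in none, too close to call in 6; the count takes in this pair too.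

When a further pair of the class is taken up, carry the gap over from electronic energy to free energy unchanged and allow 1.2 kcal/mol, which covers eight cases of ten; a single barrier is another matter: its median move, 13.7 kcal/mol, is at least twice the gap's, 0.7 kcal/mol; how true the harmonic treatment is lies outside these numbers.

The gap of this pair moves by 0.4 kcal/mol, which lies within the 1.2 kcal/mol that covers eight cases of ten; and the order that is called in electronic energy cannot be called in free energy.

How often such an estimate holds was counted on some computed cases of the class; for further cases it may hold less often.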